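`COC[C@@H]1C[N:4]([Si:6](C)(C)C)[C:8]1=[O:1]>>COC[C@@H]1C[N:4]=[C:8]1[O:1][Si:6](C)(C)C`

`C[Si:6](C)(C)[N:4]1CC[C:8]1=[O:1]>>C[Si:6](C)(C)[O:1][C:8]1=[N:4]CC1`

The pair shown is made of two reactions of a single class: from left to right as drawn, a 1,3-shift of a silyl group from nitrogen to oxygen each time.

The methoxymethyl member and the hydrogen member share one skeleton: a four-membered ring built from one nitrogen atom, one carbonyl carbon atom and two other carbon atoms. On the left-hand side of each reaction, a trimethylsilyl group stands on the ring nitrogen. Its silicon is Si6, the nitrogen is N4, and N4 is bonded to the carbonyl carbon C8, which bears O1 through a double bond. On the right-hand side stands an isomer with the trimethylsilyl group on oxygen and a bare ring nitrogen. The right-hand side has the Si6-O1 bond, which is absent on the left-hand side, and the Si6-N4 bond is gone. N4-C8 rises to a double bond, and C8-O1 drops to a single bond.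

The one group that differs stands on the ring carbon bonded to C8: there the methoxymethyl member carries a methoxymethyl group and the hydrogen member a hydrogen atom. That group keeps its place on each side of the reaction. Its ring carbon is next to C8 and is separated from N4 by the ring methylene group.

One definition serves both members: right-hand side less left-hand side, taken between the reactant and the product, each at its lowest located minimum; neither kind of energy has structures of its own: structures and harmonic frequencies are those of B3LYP-D3(BJ)/def2-SVP; lower means more negative or less positive, and a lower member is named only where the two differ by more than 1.0 kcal/mol; only the kind of energy changes; level and medium stay B3LYP-D3(BJ)/def2-SVP and the gas phase; free energy is meant at 298.15 K, with each molecule as an ideal gas at 1 atm.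

The reaction energies in electronic energy are 13.8 kcal/mol (the methoxymethyl member) and 12.4 kcal/mol (the hydrogen member): the hydrogen member is lower in reaction energy by 1.4 kcal/mol.

The methoxymethyl member has a reaction energy of 14.1 kcal/mol in free energy, the hydrogen member one of 13.1 kcal/mol: a difference of 1.0 kcal/mol, too close to call.

The difference, the hydrogen member's reaction energy less the methoxymethyl member's, is itself a reaction energy: that of a formal exchange, the hydrogen member's reaction run forwards and the methoxymethyl member's run backwards.

The methoxymethyl member's reaction energy shifts by +0.3 kcal/mol between electronic energy and free energy; the hydrogen member's shifts by +0.7 kcal/mol; that takes the difference from -1.4 kcal/mol to -1.0 kcal/mol: a change of 0.4 kcal/mol.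

The count for this class covers 216 pairs built from 160 reactions: the median shift of a reaction energy is 0.9 kcal/mol in size, the median change of a difference 0.5 kcal/mol; eight in ten differences change by 1.0 kcal/mol or less; a lower member is named in electronic energy in 95 pairs; in free energy that member stays lower in 66, gives way in none, and the call is too close in 29; this pair is part of that count.

For one more pair from the class, the difference in electronic energy is kept as the estimate in free energy, with 1.0 kcal/mol either way covering eight cases out of ten; the lower member stays the lower in 66 of 95 pairs that can be ranked; the 0.5 kcal/mol of a difference compares with 0.9 kcal/mol for a reaction energy on its own: larger, though not double; agreement between the two settings is counted; the accuracy of the harmonic treatment is a separate matter.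

For this pair the rule is off by 0.4 kcal/mol, a miss within the 1.0 kcal/mol that covers eight pairs in ten; in electronic energy the lower reaction energy belongs to the hydrogen member; in free energy the call is too close.

How often such an estimate holds was counted on some computed cases of the class; for further cases it may hold less often.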